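`C/[CH:6]=[CH:1]/[CH:4]=[CH2:3].O=C1OCC[C:2]1=[CH2:7]`

Notes to self, for the next read-through. On the diene side, C6 carries a methyl group and C3 is a bare methylene end. On the other partner, C7 is a bare methylene end too, while C2 sits in a five-membered lactone ring, bonded directly to the carbonyl carbon. The step as drawn: `C/[CH:6]=[CH:1]/[CH:4]=[CH2:3].O=C1OCC[C:2]1=[CH2:7]>>C[C@H:6]1[CH:1]=[CH:4][CH2:3][CH2:7][C@:2]12CCOC2=O`.

The step drawn here, read from left to right, is a Diels-Alder reaction.

Reading the product against the reactants, two bonds form, C3-C7 and C6-C2. That closes a new six-membered ring, and C2 ends up in both rings as a spiro center. C7-C2 drops to a single bond, C3-C4 and C1-C6 drop to single bonds, and C4-C1 rises to a double bond.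

The forecaster reasoned that the ester carbonyl should activate the dienophile through conjugation with the C7-C2 double bond. The barrier should then reflect a moderately activated dienophile meeting a substituted diene. The forecaster reasoned that trading pi bonds for sigma bonds in a new ring should make the step downhill. Lost conjugation between the carbonyl and the alkene should offset part of that. Building a spiro quaternary center next to the lactone should offset some of it as well.

Now the energies. The setting, unless another is named: electronic energy, ωB97M-V/def2-TZVP//B3LYP-D3(BJ)/def2-SVP, the gas phase, with a barrier measured from the separated molecules. The path computed for this step runs through the endo saddle point, though the exo one is lower in energy. The calculation arrives at an 18.2 kcal/mol barrier at ωB97M-V/def2-TZVP//B3LYP-D3(BJ)/def2-SVP in the gas phase, in electronic energy, above the separated molecules. The blind forecast of 22.0 kcal/mol for the barrier in electronic energy above the separated molecules at ωB97M-V/def2-TZVP//B3LYP-D3(BJ)/def2-SVP in the gas phase was 3.8 kcal/mol too high.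

That figure belongs to one level, so the others go next to it. Level after level on the same structures (the saddle point and the minima on both sides, from B3LYP-D3(BJ)/def2-SVP), the barrier in electronic energy above the separated molecules in the gas phase reads 11.1 kcal/mol at B3LYP-D3(BJ)/def2-SVP, 13.5 kcal/mol at M06-2X/6-31G(d), 12.6 kcal/mol at PBE0-D3(BJ)/def2-TZVP and 18.2 kcal/mol at ωB97M-V/def2-TZVP. Measured against the level that made the geometries, from B3LYP-D3(BJ)/def2-SVP to M06-2X/6-31G(d)//B3LYP-D3(BJ)/def2-SVP the barrier, counted from the separated molecules, rises by 2.4 kcal/mol; both barriers are in electronic energy in the gas phase. Likewise, from B3LYP-D3(BJ)/def2-SVP to PBE0-D3(BJ)/def2-TZVP//B3LYP-D3(BJ)/def2-SVP the barrier, counted from the separated molecules, rises by 1.5 kcal/mol; both barriers are in electronic energy in the gas phase.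

Last, where the step leads. The path ends with a -36.4 kcal/mol reaction energy at ωB97M-V/def2-TZVP//B3LYP-D3(BJ)/def2-SVP in the gas phase, in electronic energy, between the minima at the two ends of the path. The same path shows a -32.8 kcal/mol reaction energy at B3LYP-D3(BJ)/def2-SVP in the gas phase, in electronic energy, between the minima at the two ends of the path. The two sides show a -45.5 kcal/mol reaction energy at ωB97M-V/def2-TZVP//B3LYP-D3(BJ)/def2-SVP in the gas phase, in electronic energy, between the separate, relaxed molecules of the two sides. The blind forecast of -38.0 kcal/mol for the reaction energy in electronic energy between the separate, relaxed molecules of the two sides at ωB97M-V/def2-TZVP//B3LYP-D3(BJ)/def2-SVP in the gas phase was 7.5 kcal/mol too high.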